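A: Take `O=C(C(F)(F)F)[C@@H:8]1O[CH2:7][CH:6]=[CH:1]1>>O=C(C(F)(F)F)[c:8]1o[cH:7][cH:6][cH:1]1.[H][H]`. H8-H7 has to form, and H8-C8 and C7-H7 have to break.

B: Where do those two hydrogens sit in the reactant?

A: `O=C([C@H:8]1[CH:1]=[CH:6][CH2:7]O1)C(F)(F)F` has a five-membered ring of C8, C1, C6, C7 and the ring oxygen. H8 sits on C8, which also carries the trifluoroacetyl group. H7 is one of the two hydrogens on the methylene carbon C7.

B: So both hydrogens leave carbons bonded to the ring oxygen. What becomes of the double bond between C1 and C6?

A: C1-C6 drops to a single bond. C8-C1 rises to a double bond, and C6-C7 rises to a double bond. The product ring has two new double bonds, and neither stands where the old one stood.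

B: Does any ring bond to the oxygen change?

A: As drawn, C8 and C7 stay bonded to the ring oxygen, and the ring keeps its five atoms.

B: What are the products, then?

A: They are `O=C([c:8]1[cH:1][cH:6][cH:7]o1)C(F)(F)F` and `[H][H]`. The ring is now a furan with the trifluoroacetyl group on C8. C8 ends with no hydrogen, C7 with one, and C1 and C6 keep their one hydrogen each. One molecule goes in and two come out.

B: Are the carbonyl group and the trifluoromethyl group spectators as drawn?

A: Yes: as drawn, no bond in either group changes.

B: How high is the barrier for this loss of dihydrogen?

A: Each number in a solvent rests on single points at the gas-phase geometries, in electronic energy at B3LYP-D3(BJ)/def2-SVP, and is set against the gas phase; the barrier is counted from the minimum at the reactant end of the path; up to 0.5 kcal/mol counts as about the same. The calculation gives this loss of dihydrogen a barrier of 50.4 kcal/mol in the gas phase. With the conductor-like model, acetonitrile raises the barrier by 0.4 kcal/mol; toluene raises it by 0.3 kcal/mol: both count as about the same as in the gas phase. With SMD, acetonitrile raises the barrier by 0.7 kcal/mol; toluene raises it by 0.5 kcal/mol: the second counts as about the same as in the gas phase. For each solvent the two continuum models, the conductor-like one and SMD, give barriers within 0.5 kcal/mol of each other.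

B: The charges are IAO charges.

A: The named atoms are the ring carbons C8, C1, C6 and C7 and the hydrogens H8 and H7; at them H8-H7 forms, H8-C8 and C7-H7 break, C8-C1 and C6-C7 rise to double bonds, and C1-C6 drops to a single bond.

B: At the transition state the named atoms bear 0.19 e less charge, signs aside, than at the reactant end of the path. Of every 100 steps computed alike whose named atoms bear over 0.10 e less charge, signs aside, at the transition state, acetonitrile in the conductor-like model lowers the barrier in 31, leaves it about the same in 37 and raises it in 32: this step is one of the 37 with about the same barrier; in SMD acetonitrile raises this step's barrier.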